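Start with what is drawn, the one thing that needs no trust: `c1(F)ccc(c(c1)C(=O)c1cnccc1)OC[CH:9]=[CH2:4].C1C(CCCC1)[C:8]#[N+:7][O-:3]>>[CH2:4]1[C@H:9]([O:3][N:7]=[C:8]1C1CCCCC1)COc1c(cc(cc1)F)C(c1cnccc1)=O`. The left side holds the substrate, `n1cc(C(c2c(ccc(c2)F)OCC=C)=O)ccc1`, and the cyclohexyl nitrile oxide, `C1CCC(CC1)C#[N+][O-]`. The drawing shows a cycloaddition of a nitrile oxide to a terminal alkene.

What can be read off without any calculation? In the substrate, C9 and C4 are joined by a double bond in an allyl ether chain, with C4 as the terminal methylene. In the nitrile oxide, C8 carries the cyclohexyl ring and is joined to N7, which is joined to O3. On the right, C4-C8 forms, C9-O3 forms, C4-C9 becomes a single bond, and the C8-N7 triple bond becomes a double bond. The product holds a new five-membered ring. None of that says how long the new contacts are at the transition state, or what it costs to reach it. Those are the things to ask.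

The forecaster had the structures, the bonds that change, the method and what was asked, but no number. The forecaster reasoned that C4-C8 would be the shorter contact at the transition state, from stronger overlap between carbon orbitals and from the lack of a substituent on C4. It reasoned that C9-O3 would stay longer, partly from an electron-rich oxygen and partly from the aryloxymethyl group on C9. And what should the energy be? The forecaster judged the alkene unactivated, much like a plain alkyl-substituted olefin. The forecaster argued that bending the nitrile oxide unit and distorting the alkene would be the main cost. The forecaster expected the polar dipole to bind to the large aromatic ketone in the reactants. That binding should be partly given up at the transition state, which would add to the barrier. Coordinates and energies rest on a neural network potential, OrbMol v2. The potential approximates ωB97M-V/def2-TZVPD. A small network trained on like steps at the potential's target DFT level corrected geometries and energies alike.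

Those are reasons; what does the structure itself say? How long is the carbon-carbon contact? The saddle point has C4-C8 at 2.18 Å. The guess of 2.22 Å for C4-C8 ended up 0.04 Å too long. The carbon-oxygen contact needs the same check. The computation yields C9-O3 measuring 2.25 Å at the transition state. The forecast of 2.42 Å for C9-O3 ended up 0.17 Å too long.

A distance means little without its reference, so what do the finished bonds measure? Against those contacts stand C4-C8 at 1.51 Å at the product end and C9-O3 at 1.44 Å at the end of the path.

Distances leave open how much bond is present, and that question needs a definition. The charges and the Wiberg bond orders come from GFN2-xTB. The new bonds show a C4-C8 bond order of 0.26 at the transition state and a C9-O3 bond order of 0.20. How much of the old bonding remains there? The old bonds show a C4-C9 bond order of 1.69, a C8-N7 bond order of 2.12 and an N7-O3 bond order of 1.36.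

Now the energy, and here the conditions must be stated before any figure. The scale is gas-phase electronic energy, from the complex of the two partners.

What is the balance of the whole step? The computed answer is a -43.3 kcal/mol reaction energy between the two end minima. That balance says nothing about the climb, so how high is it? The calculation arrives at a barrier that comes to 18.6 kcal/mol. The blind guess of 15.0 kcal/mol for the barrier came out 3.6 kcal/mol too low. The barrier is counted from one conformer and arrangement of the partners, and a lower one may exist.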